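Take the two molecules as they are drawn, and look at what sits on and next to the reacting atoms: `[CH3:6][OH:3].C/[N:1]=[CH:8]/c1cccnc1>>[CH2:6]=[O:3].C[NH:1][CH2:8]c1cccnc1`. As drawn, from left to right, this step is an uncatalysed transfer of two hydrogens from an alcohol to an imine. What does the alcohol bring? It is methanol: C6 carries H6 and two other hydrogens, and O3, bonded to C6, carries H3. And the imine? N1 bears a methyl group and is double-bonded to C8, while C8 bears one hydrogen and a pyridine ring, attached through a ring carbon with a single ring carbon separating it from the ring nitrogen. Which bonds change? H6-C6 and O3-H3 break, and H6-C8 and H3-N1 form. What is new in the products? C6-O3 rises to a double bond in formaldehyde, and C8-N1 drops to a single bond in the secondary amine, where N1 now bears the former H3 and C8 bears two hydrogens, the former H6 among them. Electronic energies in the gas phase, barriers from the separated molecules; both levels on geometries from B3LYP-D3(BJ)/def2-SVP. At M06-2X/def2-TZVP this step's barrier is 31.9 kcal/mol, at ωB97M-V/def2-TZVP 31.6 kcal/mol: a move by -0.3 kcal/mol. The 92 steps of its class computed alike show -0.2 kcal/mol in the median for that change, eight of ten between -0.6 kcal/mol and +0.2 kcal/mol: this step lies inside that span. In the median the class hardly moves, by -0.2 kcal/mol: what matters is the allowance; for a next step computed alike expect the barrier at ωB97M-V/def2-TZVP within 0.4 kcal/mol of its barrier at M06-2X/def2-TZVP plus the class's median: in the class itself that held for eight of ten or more of the steps. Left as it stands, this step's 31.9 kcal/mol at M06-2X/def2-TZVP lies 0.3 kcal/mol from its barrier at ωB97M-V/def2-TZVP; the sum with the median, 31.7 kcal/mol, is 0.1 kcal/mol off, within the allowance. This step is itself among the 92 steps counted.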